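`C[C:9](=O)[N:1](C)N[C:7](C)=[CH2:8]`

In the reactant, C9 is the carbonyl carbon of an acetyl group on N1; N1 also carries a methyl group and is bonded to a second nitrogen bearing one hydrogen, and that nitrogen is joined to C7, which carries a methyl group and a double bond to the terminal methylene carbon C8: `C[C:9](=O)[N:1](C)N[C:7](C)=[CH2:8]>>C[C:9](=O)[CH2:8][C@:7]1(C)N[N:1]1C`. Sorted by what happens to the bonds, this step stands with steps that start from one molecule, from two public data sets, recomputed alike, in which likewise a carbon-carbon bond forms, a carbon-nitrogen bond forms, a carbon-nitrogen bond breaks and a carbon-carbon double bond becomes a single bond. In the steps of one class the same bonds change and the same ones share an atom; the members have at most 10 non-hydrogen atoms. The reactant is an open chain built on a nitrogen-nitrogen single bond, with an amide at one end and an alkene at the other. N1-C9 breaks, which takes the acetyl group off N1. C9-C8 forms, which puts the acetyl group on the methylene end. N1-C7 forms in the same step, and C7-C8 drops to a single bond. At the saddle point, the reacting atoms N1, C9, C8 and C7 form a ring of four atoms. New in the product is a three-membered ring made of C7, N1 and the nitrogen bearing hydrogen. C7 is now a stereocentre in that ring and bears a methyl group and C8. C8 is a methylene group between C7 and C9, and C9 is now a ketone carbonyl carbon. Counted from the minimum at the reactant end of the path: electronic energies, gas phase, geometries from B3LYP-D3(BJ)/def2-SVP throughout. -0.9 kcal/mol: by so much this step's barrier moves from B3LYP/def2-SVP, 76.0 kcal/mol, to B3LYP-D3(BJ)/def2-SVP, 75.1 kcal/mol. In its class, 182 steps computed alike, the same change comes to -0.7 kcal/mol in the median and to between -1.8 kcal/mol and +0.2 kcal/mol in eight of ten: this step lies inside that span. The class's median move, -0.7 kcal/mol, is smaller than the allowance, so it is the allowance that counts; for a next step of this class computed alike, add the class's median to its barrier at B3LYP/def2-SVP and allow 1.1 kcal/mol either way for the barrier at B3LYP-D3(BJ)/def2-SVP: the sum lay that near in eight of ten or more of the steps counted. 0.9 kcal/mol is this step's miss with nothing added, 0.2 kcal/mol its miss with the median added (76.0 kcal/mol gives 75.3 kcal/mol, against 75.1 kcal/mol at B3LYP-D3(BJ)/def2-SVP); the second is within the allowance. This step belongs to the 182 steps counted.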